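`CO[C:4]1=[N:9][C@H:1](c2cccc(F)c2)[CH2:3]1`

C3-C1 is the one bond that has to break in `CO[C:4]1=[N:9][C@H:1](c2cccc(F)c2)[CH2:3]1>>CO[C:4](/[N:9]=[CH:1]/c1cccc(F)c1)=[CH2:3]`. The other three changes are changes of order: C3-C4 rises to a double bond, N9-C1 rises to a double bond, and C4-N9 drops to a single bond. As drawn, from left to right, this step is a four-electron ring opening of a 1-azetine. The ring as drawn has four members. A methoxy group stands on C4, a fluorophenyl ring stands on C1, and C3 is a methylene carbon between them. The drawing leaves several things open. How far does the breaking bond stretch at the saddle point? Does charge gather on either carbon of that bond? Where between the two ends does the saddle point lie, and how high is the climb?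

The length of the breaking bond comes first. Against a C3-C1 distance of 1.57 Å at the reactant end of the path, the calculation has a C3-C1 distance of 2.16 Å at the transition state. What has become of each bond at that point? Here, by bond order is meant the Wiberg bond order in the IAO basis, by charge the IAO charge, at B3LYP-D3(BJ)/def2-SVP. The breaking bond comes out as C3-C1 with a bond order of 0.53 at the transition state, and C3-C1 stands at 49% of its change in bond order. The three other bonds show C3-C4 with a bond order of 1.26, N9-C1 with a bond order of 1.26 and C4-N9 with a bond order of 1.48.

Next come the two carbons that part. For the methylene end, the calculation places a charge of -0.29 e on C3 at the reactant end of the path and a charge of -0.39 e on C3 at the transition state. For the carbon bearing the fluorophenyl ring, it places a charge of 0.02 e on C1 at the reactant end of the path and a charge of 0.05 e on C1 at the transition state.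

As for the position on the path, the saddle point is central, and the path runs in one stage. The energies remain. Energies are given in electronic energy at ωB97M-V/def2-TZVP//B3LYP-D3(BJ)/def2-SVP in the gas phase, unless something else is named, and a barrier is counted from the reactant at its lowest located minimum. The calculation arrives at a barrier of 34.2 kcal/mol in electronic energy above the reactant at its lowest located minimum at ωB97M-V/def2-TZVP//B3LYP-D3(BJ)/def2-SVP in the gas phase. The step closes with a reaction energy of 1.5 kcal/mol in electronic energy between the separate, relaxed molecules of the two sides at ωB97M-V/def2-TZVP//B3LYP-D3(BJ)/def2-SVP in the gas phase.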